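`c1nc([NH2:8])[cH:7]o1`

The bond to be made is N8-H7 and the bond to be broken is C7-H7, in the reaction `c1nc([NH2:8])[cH:7]o1>>c1nc([NH3+:8])[c-:7]o1`. A hydrogen-nitrogen bond forms and a carbon-hydrogen bond breaks: this pattern the step shares with the other members of its class, steps that start from one molecule, all from two public data sets, all recomputed alike. The sorting looks at the changing bonds and at which of them share an atom, at nothing beyond in the molecule; the members hold up to 9 non-hydrogen atoms. The reactant is a neutral oxazole, a five-membered ring of three carbons, one nitrogen and one oxygen. One ring carbon lies between the ring oxygen and the ring nitrogen and carries a hydrogen. The other two ring carbons are bonded to each other: one is attached to the ring nitrogen and bears an amino group, the other is attached to the ring oxygen and bears a single hydrogen. That hydrogen is H7 on C7, and the amino nitrogen, with its two hydrogens, is N8. C7 and N8 share a neighbour, the ring carbon that carries N8, and have no direct bond between them. H7 passes between two atoms one carbon apart, from a ring carbon to a nitrogen outside the ring. The product has N8 bearing three hydrogens and a formal positive charge, and C7 bearing no hydrogen and a formal negative charge. Geometries from B3LYP-D3(BJ)/def2-SVP; on them electronic energies in the gas phase, barriers from the minimum at the reactant end of the path. 81.0 kcal/mol at B3LYP/def2-SVP, 80.9 kcal/mol at B3LYP-D3(BJ)/def2-SVP: this step's barrier moves by -0.1 kcal/mol between the two. That move has a median of -0.2 kcal/mol in its class (223 steps computed alike) and runs from -0.6 kcal/mol to +0.2 kcal/mol in eight of ten: this step lies inside that span. A small median move, -0.2 kcal/mol: the allowance is what to mind; what carries over to a next step computed alike is the barrier at B3LYP/def2-SVP plus the class's median, with an allowance of 0.4 kcal/mol, as an estimate of the barrier at B3LYP-D3(BJ)/def2-SVP: of the steps counted, eight of ten or more bear that out. Taken as it is, this step's barrier at B3LYP/def2-SVP misses the one at B3LYP-D3(BJ)/def2-SVP by 0.1 kcal/mol; the sum with the median, 80.8 kcal/mol, is 0.1 kcal/mol off, within the allowance. This step is one of the 223 steps counted.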